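In `CC(C)(c1ccco1)[C:5]#[CH:2].C1CO[BH:7]O1>>CC(C)(c1ccco1)/[CH:5]=[CH:2]/[B:7]1OCCO1` we have to make two bonds, C2-B7 and C5-H7, and break one, B7-H7. As drawn, from left to right, this step is a hydroboration of an alkyne by a free monomeric borane, boron and hydrogen adding to one side over four centres. Partner A is `[CH:2]#[C:5]C(C)(C)c1ccco1`, which bears C2 and C5, and partner B is `[BH:7]1OCCO1`, which bears H7 and B7. Let us read the drawing slowly. C2 is the alkyne end and carries one hydrogen of its own. C5 is bonded to a carbon that bears two methyl groups and a furan ring. Partner B is built on a five-membered ring. Inside that ring, B7 sits between two oxygens and carries H7.

We have three questions on the board. Which partner gives electrons to the other? How far has each of the three bonds come at the saddle point? And how high is the climb to reach it?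

Take the electrons to begin with, and compare the two ways of pairing the frontier orbitals. The gap from the HOMO of partner B to the LUMO of partner A at B3LYP-D3(BJ)/def2-SVP, 8.0 eV, is larger than the gap from the HOMO of partner A to the LUMO of partner B at B3LYP-D3(BJ)/def2-SVP, 7.0 eV. For the next stretch of our reasoning, charges are IAO charges and bond orders are Wiberg bond orders in the IAO basis, at B3LYP-D3(BJ)/def2-SVP. Which way has charge moved once the partners reach the saddle point? In the calculation, partner A has given up 0.24 e of charge at the transition state, and partner B has taken up 0.24 e of charge at the transition state. Let us look at one alkyne carbon, C5, where we find -0.03 e on C5 at the reactant end of the path and 0.13 e on C5 at the transition state.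

Now the geometry of the saddle point. The optimised structure has lengths of 1.75 Å for C2-B7 and 1.73 Å for C5-H7 and 1.26 Å for B7-H7, and it shows a single imaginary frequency of 617i cm-1. What motion does that mode carry? C5-H7 makes up 81% of the stretching of the three forming and breaking bonds in the imaginary mode. How far has each bond travelled? C2-B7 has covered 53% of the way to its product bond order at the transition state, C5-H7 has covered 16% of the way to its product bond order, and B7-H7 has covered 29% of the way to its product bond order. Putting the bonds side by side, C2-B7 is further along than C5-H7 at the transition state, and C2-B7 is further along than B7-H7 at the transition state. Where does this point lie between the two ends? The three forming and breaking bonds have made 33% of their change in bond order on average at the transition state, and the saddle point is early. Is there any intermediate on the way? The path runs in one stage.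

We can turn to the energies at last. What follows is free energy (low modes after Grimme, 1 atm) at ωB97M-V/def2-TZVP on geometries from B3LYP-D3(BJ)/def2-SVP in the gas phase, with each barrier counted from the complex of the two partners, wherever nothing else is named. How high is the saddle point? The calculation gives a barrier of 36.8 kcal/mol in free energy (low modes after Grimme, 1 atm) above the complex of the two partners at ωB97M-V/def2-TZVP//B3LYP-D3(BJ)/def2-SVP in the gas phase. And where does the step end? It closes with a reaction energy of -40.5 kcal/mol in free energy (low modes after Grimme, 1 atm) between the minima at the two ends of the path at ωB97M-V/def2-TZVP//B3LYP-D3(BJ)/def2-SVP in the gas phase.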